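The forecaster's first thought on seeing `C/[N:4]=[N+:8](\C)[N-:2]C(=O)C(F)(F)F.C1COC([C:1]#[CH:5])O1>>C[N:4]1[N:8](C)[N:2](C(=O)C(F)(F)F)[C:1](C2OCCO2)=[CH:5]1` was that the two ends of the nitrogen chain would bond differently. As drawn, from left to right, this step is a 1,3-dipolar cycloaddition of an azimine to an alkyne. Partner A is `C/[N:4]=[N+:8](\C)[N-:2]C(=O)C(F)(F)F`, which bears N2, N4 and N8, and partner B is `[CH:5]#[C:1]C1OCCO1`, which bears C1 and C5.

Reading the drawing before anything else: N2 carries the trifluoroacetyl group and the formal negative charge. N8 carries a methyl group and the formal positive charge, and N4 carries a methyl group too. On the other molecule, C1 bears the dioxolane ring and C5 is the terminal carbon with its hydrogen. Two bonds form, N4-C5 and N2-C1, and these close a five-membered ring made of N4, N8, N2, C1 and C5. In the drawn product, N4-N8 drops to a single bond and C1-C5 is the double bond of that ring.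

Now the forecaster's reasoning, as far as it matters for these notes. The forecaster reasoned that the trifluoroacetyl group would spread the negative charge of N2 into its carbonyl. It reasoned that this would damp N2 as a nucleophile and slow its bonding. The forecaster judged N4 to be the more reactive end and expected it to attack the terminal carbon C5. The acetal on C1 was thought to make the approach of N2 the more reluctant one. The forecaster expected N2-C1 to be the longer of the two forming distances at the transition state. The forecaster reasoned that the linear alkyne would have to bend and the dipole would have to pyramidalize before bonding, which should keep both distances long. For the barrier, the forecaster reasoned that a charged dipole would have a small frontier gap to the alkyne, which should ease the climb. It reasoned that the acyl group would temper the dipole and that the acetal would add a cost of its own. The forecaster concluded with one figure for the climb from the complex of the partners. The forecaster concluded that the transition state would be central, since charge reorganization should have begun by that point.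

Now to the saddle point itself, where the reacting atoms form a ring of five atoms. The optimised structure has N4-C5 at 2.09 Å at the transition state. The forecast of 2.15 Å for N4-C5 was 0.06 Å too long, which counts as a hit. At the other end of partner A, the calculation has N2-C1 at 2.22 Å. The forecast of 2.35 Å for N2-C1 was 0.13 Å too long, which counts as a hit. For scale, the finished ring has N4-C5 at 1.39 Å at the product end of the path and N2-C1 at 1.44 Å.

How high is the pass? Energies are given in electronic energy at ωB97M-V/def2-TZVP//B3LYP-D3(BJ)/def2-SVP in the gas phase, unless something else is named, and a barrier is counted from the complex of the two partners. The barrier in electronic energy above the complex of the two partners in the gas phase, always with the saddle point and the minima on both sides as optimised at B3LYP-D3(BJ)/def2-SVP, comes to 13.6 kcal/mol at B3LYP-D3(BJ)/def2-SVP, 12.2 kcal/mol at B3LYP-D3(BJ)/6-31G(d), 15.4 kcal/mol at B3LYP-D3(BJ)/def2-TZVP, 13.2 kcal/mol at PBE0-D3(BJ)/def2-TZVP and 16.7 kcal/mol at ωB97M-V/def2-TZVP. The blind forecast of 18.0 kcal/mol for the barrier in electronic energy above the complex of the two partners at ωB97M-V/def2-TZVP//B3LYP-D3(BJ)/def2-SVP in the gas phase was 1.3 kcal/mol too high, which counts as a hit. For the whole step, the computed figure is a reaction energy of -52.8 kcal/mol in electronic energy between the minima at the two ends of the path at ωB97M-V/def2-TZVP//B3LYP-D3(BJ)/def2-SVP in the gas phase.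

On to the frontier orbitals. Partner A has the HOMO of partner A at -7.0 eV at B3LYP-D3(BJ)/def2-SVP and the LUMO of partner A at -2.3 eV at B3LYP-D3(BJ)/def2-SVP. Partner B has the HOMO of partner B at -7.3 eV at B3LYP-D3(BJ)/def2-SVP and the LUMO of partner B at 0.6 eV at B3LYP-D3(BJ)/def2-SVP. Pairing them across the two molecules, the gap from the HOMO of partner B to the LUMO of partner A at B3LYP-D3(BJ)/def2-SVP, 5.0 eV, is smaller than the gap from the HOMO of partner A to the LUMO of partner B at B3LYP-D3(BJ)/def2-SVP, 7.6 eV.

Next, charges and bonds. The bond orders are of Wiberg's kind, in the IAO basis and the charges are IAO charges, at B3LYP-D3(BJ)/def2-SVP. The pair at the saddle point shows a net charge of -0.01 e on partner A at the transition state and a net charge of 0.01 e on partner B at the transition state. Atom by atom, the calculation has a charge of -0.24 e on N4 at the reactant end of the path and a charge of -0.18 e on N4 at the transition state. The other nitrogen end shows a charge of -0.32 e on N2 at the reactant end of the path and a charge of -0.25 e on N2 at the transition state.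

How far have the bonds come? The forming pair shows a bond order of 0.37 for N4-C5 and a bond order of 0.27 for N2-C1. The bonds inherited from the partners show a bond order of 1.34 for N4-N8, a bond order of 2.48 for C5-C1 and a bond order of 1.23 for N8-N2. N4-C5 has made 32% of its change in bond order, and N2-C1 has made 27% of its change in bond order. On average the two forming bonds stand at 29% of their change in bond order. N4-C5 and N2-C1 are about equally far along at the transition state. The path has a single stage. The blind forecast that the transition state would be central does not hold: this is an early transition state.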